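`C[C:1]1=[C:9](C2CCC2)[CH2:5][O:6][S@:2](=O)[CH2:7]1`

Six atoms make up the ring where all the action sits: going round, C1, C9, C5, O6, S2, C7, and back to C1. C1 carries a methyl group and C9 carries a cyclobutyl group, and those two carbons share the ring's one carbon-carbon double bond. C5 and C7 are methylene carbons. C5 is tied to O6 and C7 is tied to S2, while O6 and S2 are bonded to each other. S2 also holds a second oxygen outside the ring and is a stereocentre.

Here is the step as drawn: `C[C:1]1=[C:9](C2CCC2)[CH2:5][O:6][S@:2](=O)[CH2:7]1>>C[C:1]([C:9](C1CCC1)=[CH2:5])=[CH2:7].O=[S:2]=[O:6]`. The step drawn here, read from left to right, is a retro-hetero-Diels-Alder loss of sulfur dioxide from a sultine to a diene.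

For anyone planning a route, the bookkeeping comes straight from the drawing. Two bonds break, C7-S2 and C5-O6, and the ring comes apart into two molecules. One holds S2 and both its oxygens. The other keeps the four-carbon chain C7, C1, C9, C5, with the methyl group and the cyclobutyl ring still in their places. C7-C1 rises to a double bond. C9-C5 rises to a double bond. C1-C9 drops to a single bond. O6-S2 rises to a double bond. In the diene, C7 and C5 are the two methylene ends, and C1 and C9 are the inner carbons. Sulfur dioxide carries no stereocentre, and the diene carries none either.

A chemist weighing this step wants to know what it costs and how the two breaking bonds look along the way. What follows is electronic energy at B3LYP-D3(BJ)/def2-SVP in the gas phase, with each barrier counted from the minimum at the reactant end of the path, wherever nothing else is named. This step's numbers are for its exo transition state, which lies above the endo one. Throughout, the bond orders are of Wiberg's kind, in the IAO basis and the charges are IAO charges.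

Look to C7-S2 and C5-O6 along the path: the point at 26% of the stretch of the path in which the bonds change has an electronic energy at B3LYP-D3(BJ)/def2-SVP in the gas phase of 14.3 kcal/mol above the minimum at the reactant end of the path, with 2.17 Å for C7-S2 (bond order 0.60), 1.72 Å for C5-O6 (0.69).

Where does the transition state lie? The transition state comes at 45% of the stretch of the path in which the bonds change. How far have the bond changes come there? Judged by how far the bond changes have come at the transition state, 55% on average (under 40% early, over 60% late), the transition state is central; the per cent of the stretch says where it lies on the way, which is another measure. How high is the pass? The calculation finds a barrier that comes to 18.9 kcal/mol in electronic energy above the minimum at the reactant end of the path at B3LYP-D3(BJ)/def2-SVP in the gas phase. Beside it stands a barrier that comes to 24.8 kcal/mol in electronic energy above the minimum at the reactant end of the path at ωB97M-V/def2-TZVP//B3LYP-D3(BJ)/def2-SVP in the gas phase. Along the path the bonds change in one stage.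

Back to C7-S2 and C5-O6: the point at 76% of the stretch of the path in which the bonds change has an electronic energy at B3LYP-D3(BJ)/def2-SVP in the gas phase of 13.7 kcal/mol above the minimum at the reactant end of the path, with 2.52 Å for C7-S2 (bond order 0.20), 2.35 Å for C5-O6 (0.11).

From the point at 76% of that stretch the energy has 8.9 kcal/mol yet to fall to the minimum at the product end of the path. That leaves a 4.8 kcal/mol reaction energy in electronic energy between the minima at the two ends of the path at B3LYP-D3(BJ)/def2-SVP in the gas phase.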